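How high is the barrier to turning the amide link in this molecule? The drawing is `CCC[c:2]1nn(C)c(C(N)=O)[c:3]1[NH:1][C:6](/C=C/c1ccco1)=[O:4]`. OrbMol v2 (a neural network potential) gave both energies and geometries. The core is a five-membered aromatic ring holding two adjacent nitrogens. C2 carries a propyl chain, and the ring nitrogen beside it is bare. The other ring nitrogen carries a methyl group, and the next ring carbon carries a primary amide. That carbon and C2 flank C3, which bears N1. N1 in turn holds H1 and the carbonyl carbon C6, and C6 holds O4 and an alkene chain ending in a furan ring. What happens here is a turn around the bond from carbon to nitrogen of an N-aryl amide. Start and end share one drawing, with every bond kept; the change lies in the arrangement about C6-N1. One end of that bond holds O4 and the alkene chain, and the other holds C3 and H1.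

The drawing leaves several questions open. Which group faces O4 at each stage, and which way do the groups on N1 go at the top? Does N1 keep its shape? What happens to C6-N1 and C6-O4? How far does the pyrazole ring swing about C3-N1? How much energy does the passage cost, and do start and end differ?

C3 and H1 trade places: C3 is on the side of O4 before the turn, H1 after the turn. Before the turn the torsion O4-C6-N1-C3 is about 5°, at the saddle point -65°, after the turn about 175°. Before the turn the torsion angle O4-C6-N1-H1 is about 165°, at the transition state 55°, after the turn about -15°. At the saddle point both groups on N1 lean toward O4, one on each face of the carbonyl plane. At the transition state the angle sum at N1 comes to about 330°; it is 356° before the turn and 359° after the turn. C6-N1 is 1.45 Å at the transition state, against 1.37 Å before the turn and 1.37 Å after the turn. C6-O4 goes from 1.22 Å before the turn to 1.21 Å in the transition structure and to 1.22 Å after the turn. Before the turn the twist about C3-N1 (zero when flat) is about 45°, at the transition state about 60°, after the turn about 55°. The potential imitates ωB97M-V in def2-TZVPD. The pathway joins the two minima through one top. Gas-phase electronic energy is meant, counted from the starting minimum. The turn passes through a saddle point 16.1 kcal/mol above the start. The barrier rests on one starting conformer. Counted from the start, the final form is 3.3 kcal/mol higher, and the path from the final form back to the top costs 12.8 kcal/mol for the reverse step. Only one of the two ways over the top was computed.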